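How far can the median of a class stand in for one of its members? Notes to self on a case worth keeping, worked from the drawings forward.

The case is `C/[N:3]=[N+:4](/[NH-:5])[CH:6]=O>>C/[N:3]=[N:4]/[NH:5][CH:6]=O`. The reactant `C/[N:3]=[N+:4](/[NH-:5])[CH:6]=O` is a chain of three nitrogens. N4, the middle one, is drawn with a positive formal charge and carries three neighbours: N3 by a double bond, N5 by a single bond, and the formyl carbon C6. N5 is drawn with a negative formal charge and holds one hydrogen. N3 bears the methyl group. In the product `C/[N:3]=[N:4]/[NH:5][CH:6]=O` the formal charges are gone, and the formyl group stands on N5. So the formyl carbon moves from one nitrogen to its direct neighbour. N5-C6 forms. C6-N4 breaks. N4 and N5 stay joined throughout, and the hydrogen on N5 stays where it is. One molecule goes in and one comes out, so this is a rearrangement within a single skeleton.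

What does that shift cost? On conventions, the level is ωB97M-V/def2-TZVP//B3LYP-D3(BJ)/def2-SVP in the gas phase and the energies are given in electronic energy, unless something else is named; a barrier is counted from the minimum at the reactant end of the path. For this migration the calculation finds a barrier of 18.3 kcal/mol in electronic energy above the minimum at the reactant end of the path at ωB97M-V/def2-TZVP//B3LYP-D3(BJ)/def2-SVP in the gas phase. The step from one end to the other comes with a reaction energy of -41.5 kcal/mol in electronic energy between the minima at the two ends of the path at ωB97M-V/def2-TZVP//B3LYP-D3(BJ)/def2-SVP in the gas phase. As for where the saddle point lies along the path, the transition state is early.

Now pretend that the case had not been done yet, and ask what the neighbours say. What makes them neighbours, and how many are counted?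

The members of the class share this much: N5-C6 forms, C6-N4 breaks, and N4-N3 changes its bond order, from one reactant molecule, in the RGD1 data set, computed anew at B3LYP-D3(BJ)/def2-SVP. Nothing else is shared by rule. The numbers of the class are counted over 38 of the reactions of this class from the RGD1 data set that we have computed anew, each with a path of our own that joins its two ends.

The anchor is a median barrier of the class of 57.8 kcal/mol in electronic energy above the minimum at the reactant end of the path. The spread around it is marked at one end by a 10th-percentile barrier of the class of 24.8 kcal/mol and at the other end by a 90th-percentile barrier of the class of 72.7 kcal/mol. That is a median with its percentiles, a count over other reactions; it is no statement about my molecule.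

How did the card do for this reaction? Here the class card's estimate of 58.4 kcal/mol for the barrier in electronic energy above the minimum at the reactant end of the path at ωB97M-V/def2-TZVP//B3LYP-D3(BJ)/def2-SVP in the gas phase, made without this reaction, came out 40.1 kcal/mol too high. How good is such an estimate across the counted set? The test is to hide a member and let the others speak for it, which yields a mean absolute error of 16.0 kcal/mol for the card's own estimate of the barrier in electronic energy (the median of the other members), each member left out in turn. On the same test, for 11% of the members the left-out estimate lies within two kcal/mol of the calculated barrier.

Do the lengths at the saddle point travel from the card to the case as the barrier does? The breaking bond in the counted set spans a 10th-percentile C6-N4 length of 1.58 Å at the transition states of the class to a 90th-percentile C6-N4 length of 2.02 Å. For the bond being made, the class card's estimate of 1.72 Å for N5-C6 at the transition state, made without this reaction, came out 0.07 Å too short. For the bond being given up, the class card's estimate of 1.75 Å for C6-N4 at the transition state, made without this reaction, came out 0.10 Å too long. In the optimised saddle point itself, N5-C6 at the transition state, 1.79 Å, is longer than C6-N4, 1.65 Å.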